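Which bonds change in the step `C[N+:5](C)(C)[N-:1][C:7](=[O:3])[CH2:4]c1ccccc1F>>C[N:5](C)C.Fc1ccccc1[CH2:4][N:1]=[C:7]=[O:3]`, and what sits at its reacting atoms?

N1 stands between two groups: on one side N5, which carries three methyl groups and a positive formal charge, and on the other the acyl carbon C7. N1 itself carries the negative formal charge, and the reactant as a whole is neutral. C7 holds O3 by a double bond and is also bonded to the methylene carbon C4. C4 in turn bears a benzene ring with a fluorine atom on the ring carbon next to the point of attachment. As drawn, from left to right, this step is a Curtius-type rearrangement of an N-acyl aminimide, the carbon group passing from the acyl carbon to nitrogen as the tertiary amine leaves.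

One bond forms and two break. The new bond is C4-N1. The C4-C7 bond breaks, and C4 passes from C7 to N1. The N1-N5 bond also breaks, and N5 departs with its three methyl groups as neutral trimethylamine. The C7-N1 bond rises to a double bond. The second product is an isocyanate, in which N1 is bonded to C4 and to C7. C7 has two neighbours in this product, N1 and O3, and the methylene carbon C4 now stands between the fluorinated ring and N1. Neither product carries a formal charge.

Every barrier here is an electronic energy at B3LYP-D3(BJ)/def2-SVP; barriers are heights above the reactant at its lowest located minimum; every structure stays as optimised in the gas phase; a solvent model changes the energy alone. In the gas phase this step's barrier is 31.2 kcal/mol; in a conductor-like polarizable continuum model of toluene it is 34.1 kcal/mol: a change of +2.9 kcal/mol. In the class as counted, 33 steps, the barrier shifts by a median of +2.9 kcal/mol, in eight of ten steps by +2.3 kcal/mol to +3.2 kcal/mol; this step is one of the counted; it lies within that span. When a further step of the class is taken up, to get the barrier in the conductor-like model of toluene, add 2.9 kcal/mol to the one in the gas phase; the margin that goes with the estimate is 0.6 kcal/mol (so far does the span reach from its median); the margin is on the shift alone, not on how true the continuum model is. For the step at hand, 31.2 kcal/mol plus 2.9 kcal/mol gives 34.1 kcal/mol, the very value computed in the conductor-like model of toluene, to the tenth; the barrier in the gas phase, left as it is, lies 2.9 kcal/mol from the value computed in the conductor-like model of toluene.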